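The question: for the step `O=C1CC[N+:1](=[CH2:2])[N-:5]1.C/[N:6]=[CH:7]/CC(F)F>>C[N:6]1[N:5]2C(=O)CC[N:1]2[CH2:2][C@H:7]1CC(F)F`, how high is the barrier, and how far does that number differ from level to level when the optimised structures stay the same?

In `[CH2:2]=[N+:1]1CCC(=O)[N-:5]1`, a five-membered ring holds N1 and N5 side by side. N1 carries the formal positive charge and is double-bonded to C2, a methylene carbon outside the ring. N5 carries the formal negative charge and stands next to the ring's carbonyl carbon. Two methylene groups link that carbonyl carbon to N1. In `C/[N:6]=[CH:7]/CC(F)F`, N6 bears a methyl group, and C7 bears a hydrogen and a methylene group that carries a difluoromethyl group.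

Two bonds form, C2-C7 and N5-N6. C2-N1 drops to a single bond, and C7-N6 drops to a single bond. In the product `C[N:6]1[C@H:7](CC(F)F)[CH2:2][N:1]2CCC(=O)[N:5]21`, the formal charges on N1 and N5 are gone, and a new five-membered ring of N1, C2, C7, N6 and N5 shares N1-N5 with the original ring.

As drawn, from left to right, this step is a 1,3-dipolar cycloaddition of an azomethine imine to an imine. This way round is one of two ways in which these two partners could add; calculation alone does not settle which way such partners take in an experiment.

At the saddle point the reacting atoms form a ring of five atoms, and its shape is exo. The saddle point and the minima on both sides were optimised at B3LYP-D3(BJ)/def2-SVP, and each further level is a single point on those structures. How high is the barrier at the level of the optimisation, and what reaction energy belongs to the step? What does each single point give for these two numbers, and how large is the shift in the barrier?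

One convention applies from here on: unless the sentence names something else, read every energy as electronic energy at B3LYP-D3(BJ)/def2-SVP in the gas phase and every barrier as measured from the separated molecules.

For the level of the optimisation, the calculation finds a barrier that comes to 11.6 kcal/mol in electronic energy above the separated molecules at B3LYP-D3(BJ)/def2-SVP in the gas phase. The step as a whole carries a reaction energy that comes to -18.3 kcal/mol in electronic energy between the separate, relaxed molecules of the two sides at B3LYP-D3(BJ)/def2-SVP in the gas phase.

The basis set comes next: one single point keeps the functional of the optimisation and changes the basis set. This single point yields a barrier that comes to 17.9 kcal/mol in electronic energy above the separated molecules at B3LYP-D3(BJ)/def2-TZVP//B3LYP-D3(BJ)/def2-SVP in the gas phase. Beside it stands a reaction energy that comes to -6.5 kcal/mol in electronic energy between the separate, relaxed molecules of the two sides at B3LYP-D3(BJ)/def2-TZVP//B3LYP-D3(BJ)/def2-SVP in the gas phase. In electronic energy in the gas phase, the change from B3LYP-D3(BJ)/def2-SVP to B3LYP-D3(BJ)/def2-TZVP//B3LYP-D3(BJ)/def2-SVP raises the barrier, counted from the separated molecules, by 6.3 kcal/mol.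

The remaining single point keeps the basis set of the optimisation and changes the functional. Here the calculation has a barrier that comes to 9.8 kcal/mol in electronic energy above the separated molecules at PBE0-D3(BJ)/def2-SVP//B3LYP-D3(BJ)/def2-SVP in the gas phase. The same single point carries a reaction energy that comes to -26.4 kcal/mol in electronic energy between the separate, relaxed molecules of the two sides at PBE0-D3(BJ)/def2-SVP//B3LYP-D3(BJ)/def2-SVP in the gas phase. In electronic energy in the gas phase, the change from B3LYP-D3(BJ)/def2-SVP to PBE0-D3(BJ)/def2-SVP//B3LYP-D3(BJ)/def2-SVP lowers the barrier, counted from the separated molecules, by 1.8 kcal/mol.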